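In `C/[N+:4]([CH2-:5])=[CH:8]/[C:3](C)=O`, a methyl group sits on N4, C8 bears one hydrogen and an acetyl group attached through C3, and C5 is a methylene end; in `CS[C:1]#[CH:7]`, C1 carries a methylsulfanyl group and C7 carries one hydrogen. The product side is `CS[C:1]1=[CH:7][C@@H:8]([C:3](C)=O)[N:4](C)[CH2:5]1`. The step drawn here, read from left to right, is a 1,3-dipolar cycloaddition of an azomethine ylide to an alkyne. The ylide has a formal positive charge on N4, which is doubly bonded to C8, and a formal negative charge on the neighbouring C5. The alkyne is terminal, with a triple bond between C1 and C7. The product is a neutral molecule with a five-membered ring made up of C1, C7, C8, N4 and C5. Two bonds are new on the product side: C8-C7 joins the acetyl-bearing carbon to the alkyne carbon that carries hydrogen, and C5-C1 joins the methylene end to the sulfur-bearing carbon. No bond between two atoms is gone. C7-C1 is drawn as a double bond in the ring, and N4 is singly bonded to C8 and carries no formal charge. C8 is a stereocentre, drawn in one configuration, with hydrogen, the acetyl group, N4 and C7 as its four neighbours. One set of geometries, optimised at B3LYP-D3(BJ)/def2-SVP, serves both levels; all energies are electronic energies in the gas phase; each reaction energy is taken between the separate, relaxed molecules of the two sides. This step's reaction energy reads -71.3 kcal/mol at B3LYP-D3(BJ)/def2-SVP and -63.9 kcal/mol at B3LYP-D3(BJ)/def2-TZVP; that is a shift of +7.4 kcal/mol. Among the 482 steps counted for this class, shifts run from +5.8 kcal/mol to +8.2 kcal/mol in eight cases of ten, with a median of +7.2 kcal/mol; among those counted, this step lies inside that span. As to a further step of the class, add 7.2 kcal/mol to the value at B3LYP-D3(BJ)/def2-SVP, and the result estimates that step's reaction energy at B3LYP-D3(BJ)/def2-TZVP, usually to within 1.4 kcal/mol, that span's farthest reach from its median; the margin tells how well the one level can stand in for the other in this class, not how accurate either is. For this step the rule yields -71.3 kcal/mol plus 7.2 kcal/mol, that is -64.1 kcal/mol; the calculation at B3LYP-D3(BJ)/def2-TZVP has -63.9 kcal/mol, 0.2 kcal/mol away, inside the margin.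

How often such an estimate holds was counted on some computed cases of the class; for further cases it may hold less often.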